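Which bonds change in the step `CC(C)[C@@]1(C)C[C@@:6]2(C)[N:1]=[N:7][C@@H:5]1[N:4]=[N:2]2>>CC(C)[C@@]1(C)C[C:6](C)=[N:1][N:7]=[CH:5]1.[N:4]#[N:2]`, and what is each molecule on its two sides?

As drawn, from left to right, this step is a retro-Diels-Alder loss of dinitrogen from the bridged adduct of an azine and an alkene or allene.

Two bonds have to break, C6-N2 and N4-C5, and no pair of atoms unbonded on the left has to be joined. The reactant is a single bridged bicycle. C6 and C5 are its bridgeheads, and three bridges of two atoms each run between them: N1 and N7, joined by a double bond; N2 and N4, joined by a double bond; and an all-carbon bridge. C6 carries a methyl group and C5 a hydrogen. In the carbon bridge, a methylene stands next to C6, and a quaternary carbon bearing a methyl and an isopropyl group stands next to C5. With both bonds broken, N2 and N4 form a separate molecule, dinitrogen, and N2-N4 rises to a triple bond. In the other product, C6-N1 rises to a double bond, C5-N7 rises to a double bond, and N7-N1 drops to a single bond. That product is a single six-membered ring, with two adjacent ring nitrogens between two carbon-nitrogen double bonds. C5 and C6 are drawn as stereocentres on the left and carry no stereo mark on the right.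

Both reaction energies are differences between the separate, relaxed molecules of the two sides, product side less reactant side; the geometries, the harmonic frequencies and the energies all come from one level, B3LYP-D3(BJ)/def2-SVP in the gas phase; in this class one molecule becomes two; 298.15 K, every species an ideal gas at 1 atm.

This step's reaction energy is -32.1 kcal/mol in electronic energy and -47.8 kcal/mol in free energy: a correction of -15.7 kcal/mol.

The entropy term alone comes to -13.2 kcal/mol: two molecules move and turn freely where one did, and what was vibration is now free motion; the rest of the correction, -2.5 kcal/mol, is zero-point energy and thermal enthalpy.

Over 8,144 computed steps of every class in which one molecule becomes two (up to 24 non-hydrogen atoms), the median of the corrections is -15.1 kcal/mol and four in five fall between -17.1 kcal/mol and -13.3 kcal/mol; so a step of no known class is estimated by its electronic reaction energy less 15.1 kcal/mol, with 2.0 kcal/mol as the margin. The margin is too narrow for some kinds of splitting, though, which take off about 18 kcal/mol.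

Set apart as this class, 538 counted steps show a median correction of -15.3 kcal/mol, with -15.8 kcal/mol to -14.9 kcal/mol for four in five; this step's own correction lies inside that range.

Knowing the class sharpens the estimate: take 15.3 kcal/mol off the electronic reaction energy of a further step to reach the one in free energy, margin 0.5 kcal/mol (how far that range reaches from its median); neither margin says how accurate a reaction energy is at this level: each measures the spread of the correction.

Here the rule by the count of molecules yields -47.2 kcal/mol and the calculation -47.8 kcal/mol: a gap of 0.6 kcal/mol, inside that rule's margin of 2.0 kcal/mol.

By the class's rule the estimate is -32.1 kcal/mol less 15.3 kcal/mol, or -47.4 kcal/mol: a gap of 0.4 kcal/mol to the computed -47.8 kcal/mol, inside that rule's margin of 0.5 kcal/mol; on this step the class's rule is the closer of the two.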